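`[H]/N=C\N(C)[C:8](=C)[N+:1]#[C-:9]`

On C8 in `[H]/N=C\N(C)[C:8](=C)[N+:1]#[C-:9]>>[H]/N=C\N(C)[C:8](=C)[C:9]#[N:1]` sit a terminal methylene group, joined by a double bond, a tertiary nitrogen, and the isocyano group, attached through N1. A carbon-carbon bond forms and a carbon-nitrogen bond breaks: this pattern the step shares with the other members of its class, steps that start from one molecule, all from a public data set, all recomputed alike. Of a structure only the changing bonds, and which of them have an atom in common, decide on membership; 10 non-hydrogen atoms is the largest member's size. The reactant is an isocyanide built on an alkene, and C8 is the alkene carbon that bears both nitrogen atoms. The tertiary nitrogen on C8 carries a methyl group and an imine carbon, whose double bond runs to a nitrogen bearing hydrogen. N1 is bonded to C8 and, by a triple bond, to C9, and it carries the formal positive charge. C9 is terminal, bonded to N1 alone, and carries the formal negative charge. Reactant and product are isomers, and the three reacting atoms are C8, N1 and C9. In this single step, C8-N1 breaks and C8-C9 forms. What is new in the product is the bond from C8 to the formerly terminal carbon: the product is a nitrile, C8 now bears the cyano group through C9, N1 is now the terminal atom, and both formal charges are gone. Counted from the minimum at the reactant end of the path: electronic energies, gas phase, geometries from B3LYP-D3(BJ)/def2-SVP throughout. Between M06-2X/def2-TZVP and ωB97M-V/def2-TZVP this step's barrier moves by -0.9 kcal/mol: from 34.1 kcal/mol to 33.2 kcal/mol. The class's own record, 155 steps computed alike: a median move of -0.4 kcal/mol, eight of ten from -1.3 kcal/mol to +1.2 kcal/mol: this step lies inside that span. The class's median move is small, -0.4 kcal/mol, so it is the allowance that counts; what carries over to a next step computed alike is the barrier at M06-2X/def2-TZVP plus the class's median, with an allowance of 1.6 kcal/mol, as an estimate of the barrier at ωB97M-V/def2-TZVP: eight of ten or more of the counted steps lay inside. Taken as it is, this step's barrier at M06-2X/def2-TZVP misses the one at ωB97M-V/def2-TZVP by 0.9 kcal/mol; adding the median gives 33.7 kcal/mol and leaves 0.5 kcal/mol: within the allowance. This step is one of the 155 steps counted.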